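The bonds to be made and broken can all be read from the drawn step: `CC(C)C[C-:2]([CH:1]=[CH2:7])[N+:4](C)=[CH2:9]>>CC(C)C[C:2]1=[CH:1][CH2:7][CH2:9][N:4]1C`. The step drawn here, read from left to right, is a 1,5-electrocyclisation of a C-vinyl azomethine ylide. One bond has to be made, C9-C7, and no bond has to be broken outright; the remaining changes are changes of bond order along the reacting chain. The reactant, `[CH2:7]=[CH:1][C-:2](CC(C)C)[N+:4](=[CH2:9])C`, is an open molecule, and its reacting chain runs through five atoms: C7, C1, C2, N4 and C9, in that sequence. C7 is a terminal methylene carbon, doubly bonded to C1, and C1 carries one hydrogen. C2 carries the formal negative charge and has three neighbours: C1, N4 and the isobutyl group. N4 carries the formal positive charge, and it holds a methyl group as well as C2 and C9. C9 is the other terminal methylene carbon, doubly bonded to N4. The two ends of the chain are therefore C7 and C9, and these are the atoms that have to meet. The isobutyl group and the methyl group stand outside the bond changes, and no hydrogen changes place. C2 and N4 stay joined throughout. The C9-C7 bond forms between the two chain ends, so the open chain closes. C2-C1 rises to a double bond. N4-C9 drops to a single bond, and C1-C7 drops to a single bond too. The product, `CC(C)C[C:2]1=[CH:1][CH2:7][CH2:9][N:4]1C`, is a neutral five-membered ring holding one nitrogen, with its new carbon-carbon double bond between C2 and C1 and two hydrogens on each of C7 and C9. Gas phase, electronic energies, barriers from the reactant at its lowest located minimum; the geometries come from B3LYP-D3(BJ)/def2-SVP. -2.8 kcal/mol: by so much this step's barrier moves from M06-2X/def2-TZVP, 12.6 kcal/mol, to ωB97M-V/def2-TZVP, 9.8 kcal/mol. The class's own record, 93 steps computed alike: a median move of -1.6 kcal/mol, eight of ten from -2.4 kcal/mol to -1.4 kcal/mol: this step lies under the lower end of that span. For a next step of this class computed alike: add the class's median to the barrier at M06-2X/def2-TZVP and allow for 0.8 kcal/mol: in eight of ten or more of these steps the sum lay that near the barrier at ωB97M-V/def2-TZVP. This step's own sum, 11.0 kcal/mol, misses its barrier at ωB97M-V/def2-TZVP by 1.2 kcal/mol: more than the allowance; without the median added the miss is 2.8 kcal/mol; this step is itself among the 93 steps counted.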